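Start with what you can read off the structures, the groups on and next to the reacting atoms, in `[NH:3]=[CH2:1].C[CH2:4][CH:2](C)[NH2:7]>>[H]/[N:7]=[CH:2]\C.C[CH2:4][CH2:1][NH2:3]`. The steps of its class are taken from two public data sets and computed anew: those in which the same pattern of bonds between the same elements forms, breaks and changes in order.

What have you got on the left? You have the imine `[CH2:1]=[NH:3]` and the amine `C[CH2:4][CH:2](C)[NH2:7]`. In the imine, C1 is a methylene end with two hydrogens, and it carries a double bond to N3, which bears one hydrogen. Nothing else is attached to either atom. Now the amine. C2 bears one hydrogen, a methyl group, the amino nitrogen N7 and the methylene carbon C4. C4 bears two hydrogens and a methyl group of its own. N7 bears two hydrogens, and one of them, H7, is the reacting one.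

What happens to the carbon skeleton? C4-C2 breaks and C1-C4 forms, so C4 passes, with its methyl group, from C2 to C1. And what happens to H7? H7-N7 breaks and N3-H7 forms, so H7 passes from one nitrogen to the other. That leaves two bonds between carbon and nitrogen. C2-N7 rises to a double bond, and C1-N3 drops to a single bond. Where are the reacting atoms at the saddle point? C1, N3, H7, N7, C2 and C4 form a ring of six atoms there.

What comes out? One product is ethanimine, `[H]/[N:7]=[CH:2]\C`, in which C2 bears a methyl group and one hydrogen, and N7 bears one hydrogen. The other is the amine `C[CH2:4][CH2:1][NH2:3]`, with the new C1-C4 bond in its carbon chain and two hydrogens on N3.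

Geometries from B3LYP-D3(BJ)/def2-SVP; on them electronic energies in the gas phase, barriers from the separated molecules. Between B3LYP/def2-SVP and B3LYP-D3(BJ)/def2-SVP this step's barrier moves by -4.9 kcal/mol: from 71.5 kcal/mol to 66.6 kcal/mol. In its class, 88 steps computed alike, the same change comes to -7.2 kcal/mol in the median and to between -8.4 kcal/mol and -5.7 kcal/mol in eight of ten: this step lies over the upper end of that span. What to allow for on a next step of this class computed alike: 1.5 kcal/mol around the barrier at B3LYP/def2-SVP with the class's median added, as in eight of ten or more of these steps. This step's own sum, 64.3 kcal/mol, misses its barrier at B3LYP-D3(BJ)/def2-SVP by 2.3 kcal/mol: more than the allowance; taken as it is, the barrier at B3LYP/def2-SVP misses that at B3LYP-D3(BJ)/def2-SVP by 4.9 kcal/mol; this step is one of the 88 steps counted.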